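`N#CC[N:3]=[N+:2]=[N-:8].C[C:9](C)=[CH2:7]>>C[C:9]1(C)[N:3](CC#N)[N:2]=[N:8][CH2:7]1`

`N#CC[N:3]=[N+:2]=[N-:8].C[C:9](C=O)=[CH2:7]>>C[C@:9]1(C=O)[N:3](CC#N)[N:2]=[N:8][CH2:7]1`

As drawn, from left to right, either reaction is a 1,3-dipolar cycloaddition of an azide to an alkene.

One group separates the two drawings, and it stands on C9: the methyl member has a methyl group there, the formyl member a formyl group. Beside that group, C9 carries a further methyl group in both members. The azide is the same in each flask: azidoacetonitrile, with the chain N3, N2, N8 attached through N3 to a methylene carbon that also bears the cyano group. Its partner is isobutene in the methyl member and methacrolein in the formyl member, and in each alkene C9 is double-bonded to the terminal methylene carbon C7. Both reactions make the same two new bonds, N3-C9 and N8-C7. In the same step C9-C7 drops to a single bond and N3-N2 drops to a single bond. No bond is drawn as breaking. The changed group stands directly on C9, one of the atoms that takes on a new bond. Each product is a five-membered triazoline ring of N3, N2, N8, C7 and C9, with a double bond between N2 and N8 and the cyanomethyl group on N3. C9 of the formyl member's product carries four different groups, and the drawing shows one mirror form.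

Either member's barrier starts from the separated molecules; both media use one set of geometries, optimised in the gas phase; electronic energy and the level B3LYP-D3(BJ)/def2-SVP apply to every barrier here; no lower barrier is named where the two lie within 1.0 kcal/mol.

In the gas phase the calculation gives 12.2 kcal/mol for the methyl member and 10.3 kcal/mol for the formyl member; between the two lies a gap of 1.9 kcal/mol, the formyl member being the lower.

In a conductor-like polarizable continuum model of acetonitrile, the methyl member has a barrier of 13.4 kcal/mol and the formyl member one of 12.3 kcal/mol; between the two lies a gap of 1.1 kcal/mol, the formyl member being the lower.

From the gas phase to the conductor-like model of acetonitrile the methyl member's barrier moves by +1.2 kcal/mol and the formyl member's by +2.0 kcal/mol: the gap (the formyl member's barrier less the methyl member's) goes from -1.9 kcal/mol to -1.1 kcal/mol and so moves by 0.8 kcal/mol.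

Among 490 counted pairs that 505 reactions of the class form, a single barrier moves by a median of 1.4 kcal/mol, the gap of a pair by a median of 0.5 kcal/mol, signs left aside; eight of ten gaps stay within 1.1 kcal/mol; counted over the 278 pairs whose gap is called in the gas phase: the same order in the conductor-like model of acetonitrile in 228, the other order in none, too close to call in 50; this pair is among those counted.

When a further pair of the class is taken up, the gap in the gas phase carries over to the conductor-like model of acetonitrile as it is, within 1.1 kcal/mol in eight cases of ten; a single barrier is another matter: its median move, 1.4 kcal/mol, is at least twice the gap's, 0.5 kcal/mol; the 1.1 kcal/mol comes from the spread of the gaps' moves and says nothing of the error of the continuum model.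

Worked on this pair: a move of 0.8 kcal/mol, within the allowance of 1.1 kcal/mol; and the order stands: the lower barrier is the formyl member's in the gas phase and in the conductor-like model of acetonitrile.

How often such an estimate holds was counted on some computed cases of the class; for further cases it may hold less often.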